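Start with the groups. In the alkyne `C[C:4]#[C:5]c1ccccc1F`, C4 carries a methyl group and C5 carries a fluorophenyl ring, with the fluorine ortho to the alkyne. In `[CH2:7]=[N+:1]=[N-:3]`, C7 is a bare methylene end, N1 is the central nitrogen with the formal plus charge, and N3 is the terminal nitrogen with the formal minus charge. The whole step as drawn: `[CH2:7]=[N+:1]=[N-:3].C[C:4]#[C:5]c1ccccc1F>>C[C:4]1=[C:5](c2ccccc2F)[CH2:7][N:1]=[N:3]1`.

As drawn, from left to right, this step is a 1,3-dipolar cycloaddition of a diazo compound to an alkyne.

Reading the two sides against each other, two bonds form: C7-C5 and N3-C4. C7-N1 drops to a single bond, and C4-C5 drops from a triple to a double bond. The product ring has five atoms: C4, C5, C7, N1 and N3.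

What height should the barrier have? The forecaster reasoned that an internal, disubstituted alkyne would react less readily than a terminal one. It also thought that the alkyne lacked strong activation by electron-withdrawing groups. On the energy of the whole step, the forecaster reasoned that two pi bonds would be traded for two new sigma bonds. It expected the alkyne pi bond to be weak next to those sigma bonds. It also expected the methylene in the product ring to limit the gain.

Now the numbers, and one convention for all of them: unless something else is named, an energy here is an electronic energy at ωB97M-V/def2-TZVP on geometries from B3LYP-D3(BJ)/def2-SVP in the gas phase and a barrier is counted from the separated molecules. Bare electronic energy gives a barrier that comes to 18.1 kcal/mol in electronic energy above the separated molecules at ωB97M-V/def2-TZVP//B3LYP-D3(BJ)/def2-SVP in the gas phase. On the height of this climb, the blind forecast of 17.0 kcal/mol for the barrier in electronic energy above the separated molecules at ωB97M-V/def2-TZVP//B3LYP-D3(BJ)/def2-SVP in the gas phase came out 1.1 kcal/mol too low, which counts as a hit.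

But that is one barrier among several for the same saddle point. Zero-point energy comes next, with a barrier that comes to 19.6 kcal/mol in electronic energy with zero-point energy above the separated molecules at ωB97M-V/def2-TZVP//B3LYP-D3(BJ)/def2-SVP in the gas phase. Enthalpy brings a barrier that comes to 18.8 kcal/mol in enthalpy above the separated molecules at ωB97M-V/def2-TZVP//B3LYP-D3(BJ)/def2-SVP in the gas phase.

The free energy of activation is the gap in free energy between the saddle point and the starting molecules, the quantity that enters a rate expression. The first entry of this kind is a barrier that comes to 31.5 kcal/mol in free energy (harmonic, 1 atm) above the separated molecules at ωB97M-V/def2-TZVP//B3LYP-D3(BJ)/def2-SVP in the gas phase. Giving the low modes their own treatment yields a barrier that comes to 31.7 kcal/mol in free energy (low modes after Grimme, 1 atm) above the separated molecules at ωB97M-V/def2-TZVP//B3LYP-D3(BJ)/def2-SVP in the gas phase. The change of standard state leads to a barrier that comes to 29.6 kcal/mol in free energy (harmonic, 1 M) above the separated molecules at ωB97M-V/def2-TZVP//B3LYP-D3(BJ)/def2-SVP in the gas phase. With both changes in place, the calculation arrives at a barrier that comes to 29.8 kcal/mol in free energy (low modes after Grimme, 1 M) above the separated molecules at ωB97M-V/def2-TZVP//B3LYP-D3(BJ)/def2-SVP in the gas phase.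

Now keep the geometries and swap the method. One set of structures, the saddle point and the minima on both sides as optimised at B3LYP-D3(BJ)/def2-SVP, gives a barrier in electronic energy above the separated molecules in the gas phase of 14.8 kcal/mol at B3LYP-D3(BJ)/def2-SVP, 13.0 kcal/mol at B3LYP-D3(BJ)/6-31G(d), 14.1 kcal/mol at PBE0-D3(BJ)/def2-SVP, 17.8 kcal/mol at ωB97X-D/def2-SVP and 18.1 kcal/mol at ωB97M-V/def2-TZVP. Going shift by shift, set against B3LYP-D3(BJ)/def2-SVP, B3LYP-D3(BJ)/6-31G(d)//B3LYP-D3(BJ)/def2-SVP lowers the barrier, counted from the separated molecules, by 1.8 kcal/mol; both barriers are in electronic energy in the gas phase. Next, set against B3LYP-D3(BJ)/def2-SVP, PBE0-D3(BJ)/def2-SVP//B3LYP-D3(BJ)/def2-SVP moves the barrier, counted from the separated molecules, by 0.7 kcal/mol: the two values count as about the same; both barriers are in electronic energy in the gas phase. The third comparison: set against B3LYP-D3(BJ)/def2-SVP, ωB97X-D/def2-SVP//B3LYP-D3(BJ)/def2-SVP raises the barrier, counted from the separated molecules, by 3.0 kcal/mol; both barriers are in electronic energy in the gas phase.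

Continuum solvent comes in at the end of this list. Going from the gas phase to a conductor-like polarizable continuum model of acetonitrile at B3LYP-D3(BJ)/def2-SVP, in electronic energy, raises the barrier, counted from the separated molecules, by 2.0 kcal/mol. With the other model, going from the gas phase to the SMD (solvation model based on density) continuum model of acetonitrile at B3LYP-D3(BJ)/def2-SVP, in electronic energy, raises the barrier, counted from the separated molecules, by 1.4 kcal/mol. Going from the gas phase to a conductor-like polarizable continuum model of toluene at B3LYP-D3(BJ)/def2-SVP, in electronic energy, raises the barrier, counted from the separated molecules, by 1.1 kcal/mol. Finally, going from the gas phase to the SMD (solvation model based on density) continuum model of toluene at B3LYP-D3(BJ)/def2-SVP, in electronic energy, moves the barrier, counted from the separated molecules, by 0.7 kcal/mol: the two values count as about the same.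

Now for where the step leads. The path ends at a reaction energy of -52.3 kcal/mol in electronic energy between the minima at the two ends of the path at ωB97M-V/def2-TZVP//B3LYP-D3(BJ)/def2-SVP in the gas phase. Its geometry method gives a reaction energy of -48.0 kcal/mol in electronic energy between the minima at the two ends of the path at B3LYP-D3(BJ)/def2-SVP in the gas phase. The calculation also has a reaction energy of -56.1 kcal/mol in electronic energy between the separate, relaxed molecules of the two sides at ωB97M-V/def2-TZVP//B3LYP-D3(BJ)/def2-SVP in the gas phase. The blind forecast of -45.0 kcal/mol for the reaction energy in electronic energy between the separate, relaxed molecules of the two sides at ωB97M-V/def2-TZVP//B3LYP-D3(BJ)/def2-SVP in the gas phase came out 11.1 kcal/mol too high.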